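`C=C/[CH:7]=[N+:5](/C)[CH2-:9].CO[C:2]#[CH:3]>>C=C[C@@H:7]1[N:5](C)[CH2:9][CH:3]=[C:2]1OC`

`CC/[CH:7]=[N+:5](/C)[CH2-:9].CO[C:2]#[CH:3]>>CC[C@H:7]1[N:5](C)[CH2:9][CH:3]=[C:2]1OC`

The two reactions shown share their class: either one, taken from left to right as drawn, is a 1,3-dipolar cycloaddition of an azomethine ylide to an alkyne.

The vinyl member and the ethyl member have on their left-hand sides the same alkyne, with a methoxy group on C2 and a hydrogen on C3. Each also has an azomethine ylide built on the chain C7-N5-C9, in which N5 carries a methyl group and the formal positive charge, and C9, a methylene end, carries the formal negative charge. C7 is joined to N5 by a double bond. The right-hand side of each reaction is one molecule, a five-membered ring of C7, N5, C9, C3 and C2, with no formal charge on any atom. This ring has two bonds that the left-hand side lacks: C7-C2 and C9-C3, each joining a carbon of the ylide to a carbon of the alkyne. No bond between labelled atoms is gone from the drawing. C7-N5 drops to a single bond, and the triple bond C2-C3 stands as a double bond in the ring. The one group that changes is the substituent on C7: a vinyl group in the vinyl member, an ethyl group in the ethyl member. On both sides of each reaction this group sits directly on C7, an atom whose bonds change.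

A difference of 1.0 kcal/mol or less is too close to call; above that, the lower reaction energy is the more negative or less positive one; the structures of reactants and products were optimised once, at B3LYP-D3(BJ)/def2-SVP, and both levels use them; only the level changes; the reaction energies stay electronic and in the gas phase; one definition serves both members: right-hand side less left-hand side, taken between the separate, relaxed molecules of the two sides. The vinyl member's reaction energy at B3LYP-D3(BJ)/def2-SVP amounts to -87.3 kcal/mol, the ethyl member's to -96.1 kcal/mol; the ethyl member's reaction energy is the lower of the two, by 8.8 kcal/mol. For the reaction energy at B3LYP-D3(BJ)/def2-TZVP the calculation returns -79.6 kcal/mol for the vinyl member and -87.4 kcal/mol for the ethyl member: the ethyl member is lower in reaction energy by 7.8 kcal/mol. Run the ethyl member's reaction forwards and the vinyl member's backwards, on paper: the energy of that exchange is the ethyl member's reaction energy less the vinyl member's. Putting B3LYP-D3(BJ)/def2-TZVP in place of B3LYP-D3(BJ)/def2-SVP shifts the vinyl member's reaction energy by +7.7 kcal/mol and the ethyl member's by +8.7 kcal/mol; the difference reads -8.8 kcal/mol at B3LYP-D3(BJ)/def2-SVP and -7.8 kcal/mol at B3LYP-D3(BJ)/def2-TZVP and so changes by 1.0 kcal/mol. Within the class (545 counted pairs from 374 reactions), a reaction energy shifts by 7.3 kcal/mol in the median, a difference by 0.5 kcal/mol (sizes only); eight in ten differences change by 0.9 kcal/mol at most; a lower member can be named at B3LYP-D3(BJ)/def2-SVP in 468 pairs: at B3LYP-D3(BJ)/def2-TZVP the same member is lower in 448, the other in none, and the call is too close in 20; that count includes this pair. On a further pair from this class, the difference at B3LYP-D3(BJ)/def2-TZVP can be put equal to the one at B3LYP-D3(BJ)/def2-SVP, a rule that is off by 0.9 kcal/mol or less eight times out of ten; in 448 of the 468 ranked pairs the lower member stays the same; for a single reaction energy the median shift is 7.3 kcal/mol, two times the difference's 0.5 kcal/mol or more; the accuracy of either level is not what these counts test. For this pair the rule is off by 1.0 kcal/mol, a miss outside the 0.9 kcal/mol that covers eight pairs in ten; the ranking is the same both times: the ethyl member lies lower at B3LYP-D3(BJ)/def2-SVP and at B3LYP-D3(BJ)/def2-TZVP.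

How often such an estimate holds was counted on some computed cases of the class; for further cases it may hold less often.

On the same geometries the more reliable ωB97M-V/def2-TZVP gives reaction energies of -92.5 kcal/mol for the vinyl member and -97.5 kcal/mol for the ethyl member.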